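I start with the ring as drawn. The reactant is `CN[c:6]1o[n:7][c:1](C)[cH:4]1`, a five-membered ring with an oxygen and N7 side by side. C6 carries the methylamino group and is bonded to the ring oxygen and to C4. C1 carries a methyl group and is bonded to N7 and to C4. C4 bears only a hydrogen. I note that C6 and N7 are both neighbours of the oxygen and have no bond to each other.

Now the product, `CN[C:6]12O[N:7]1[C:1](C)=[CH:4]2`. Here C6 is tied to N7. The one bond that must be made is C6-N7, which forms across the ring. That closes a small ring of C6, N7 and the oxygen, and leaves a four-membered ring of C6, N7, C1 and C4 beside it. The double bonds move as well. C6-C4 drops to a single bond. C1-C4 rises to a double bond. C1-N7 drops to a single bond. No bond breaks. At the saddle point the reacting atoms C6 and N7 form a ring of three atoms with the bridging oxygen.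

I commit to that reading: one new bond, three bonds changing order, one step.

What does the climb cost? How does the product end compare with the reactant end? And how does the answer move when the level is changed on the same structures? I need a convention before any number, and it is this: energies are given in electronic energy at B3LYP-D3(BJ)/def2-SVP in the gas phase, unless something else is named, and a barrier is counted from the minimum at the reactant end of the path.

For the climb, the calculation gives a 78.7 kcal/mol barrier in electronic energy above the minimum at the reactant end of the path at B3LYP-D3(BJ)/def2-SVP in the gas phase. For the other end of the path, it gives a reaction energy of 71.9 kcal/mol in electronic energy between the minima at the two ends of the path at B3LYP-D3(BJ)/def2-SVP in the gas phase.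

Now I turn to the closest relative by name. The calculation then gives a 78.4 kcal/mol barrier in electronic energy above the minimum at the reactant end of the path at B3LYP/def2-SVP//B3LYP-D3(BJ)/def2-SVP in the gas phase. Set against the starting value, at B3LYP-D3(BJ)/def2-SVP, in electronic energy, the D3(BJ) dispersion term moves the barrier, counted from the minimum at the reactant end of the path, by 0.3 kcal/mol, which counts as about the same. The product end comes out with a reaction energy of 71.6 kcal/mol in electronic energy between the minima at the two ends of the path at B3LYP/def2-SVP//B3LYP-D3(BJ)/def2-SVP in the gas phase.

Now the next level in the row. The calculation gives a 75.8 kcal/mol barrier in electronic energy above the minimum at the reactant end of the path at M06-2X/def2-TZVP//B3LYP-D3(BJ)/def2-SVP in the gas phase. As for the shift, in electronic energy in the gas phase, the change from B3LYP-D3(BJ)/def2-SVP to M06-2X/def2-TZVP//B3LYP-D3(BJ)/def2-SVP lowers the barrier, counted from the minimum at the reactant end of the path, by 2.9 kcal/mol. Beside it stands a reaction energy of 67.3 kcal/mol in electronic energy between the minima at the two ends of the path at M06-2X/def2-TZVP//B3LYP-D3(BJ)/def2-SVP in the gas phase.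

One level remains. For the reaction energy, the calculation gives a reaction energy of 66.5 kcal/mol in electronic energy between the minima at the two ends of the path at ωB97M-V/def2-TZVP//B3LYP-D3(BJ)/def2-SVP in the gas phase. For the climb, it gives a 74.7 kcal/mol barrier in electronic energy above the minimum at the reactant end of the path at ωB97M-V/def2-TZVP//B3LYP-D3(BJ)/def2-SVP in the gas phase. As for the shift, in electronic energy in the gas phase, the change from B3LYP-D3(BJ)/def2-SVP to ωB97M-V/def2-TZVP//B3LYP-D3(BJ)/def2-SVP lowers the barrier, counted from the minimum at the reactant end of the path, by 4.1 kcal/mol.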